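Student: What does this step do to the two molecules, and what does it cost?

Tutor: Let us begin with the drawing: `c1c2c([nH]cc2-c2nc(c(F)cn2)N[C@@H](C(C)C)[CH2:9])ncc1F.N#C[CH:3]=[CH2:8]>>n1cc(c(N[C@@H](C(C)C)[CH2:9][CH2:8][CH:3]C#N)nc1-c1c[nH]c2c1cc(F)cn2)F`. C9 is the radical carbon of the substrate, a methylene end. Its neighbour bears the isopropyl group and an amine nitrogen, and that nitrogen carries a fluorinated pyrimidine ring. In the acrylonitrile, C8 is the methylene end of the double bond, and C3 bears the cyano group. One new bond forms, C9-C8. C8-C3 becomes a single bond, and the product carries its radical centre on C3, beside the cyano group.

What happens here is an addition of a carbon radical to an alkene bearing an acceptor group.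

The drawing leaves some questions open. How close are C9 and C8 in the transition state? How much of the double bond's length has changed there? The double bond of the acrylonitrile appears in the calculation as C8-C3 at 1.33 Å in the path's first minimum. The optimised saddle-point structure has C9-C8 at 2.32 Å at the saddle, beside a C8-C3 separation of 1.35 Å in the transition structure. Then comes C9-C8 at 1.53 Å at the path's end, with C8-C3 measuring 1.49 Å at the end of the path.

Now, what is the barrier? For the energies, the scale is gas-phase electronic energy, from the complex of both partners. OrbMol v2 (a neural network potential) provided both geometries and energies. The calculation yields a 6.8 kcal/mol barrier. And where does the step come out? This addition has a reaction energy that comes to -30.6 kcal/mol from the first minimum to the last. Just one starting conformer and arrangement of the partners was followed. The potential approximates ωB97M-V/def2-TZVPD.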